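Two bonds have to be made in `Fc1ccc([N:2]=[N+:4]=[N-:8])cc1.C[C:5](C)=[CH:1][N+](=O)[O-]>>C[C:5]1(C)[N:2](c2ccc(F)cc2)[N:4]=[N:8][C@H:1]1[N+](=O)[O-]`: N2-C5 and N8-C1. C5-C1 and N2-N4 each drop to a single bond. The product carries a ring of five atoms. C5 bears two methyl groups, C1 the nitro group and N2 the fluorinated aryl ring.

As drawn, from left to right, this step is a 1,3-dipolar cycloaddition of an azide to an alkene.

One saddle point stands between these structures. How high is it, and can one number describe it? Which kind of energy is being quoted, and from which zero does the count start? The saddle point stays the same throughout what comes next; only the accounting changes.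

Start with the bare electronic energy. Energies are given in electronic energy at ωB97M-V/def2-TZVP//B3LYP-D3(BJ)/def2-SVP in the gas phase and a barrier is counted from the separated molecules, unless something else is named. The climb to the saddle point comes to an 18.0 kcal/mol barrier in electronic energy above the separated molecules at ωB97M-V/def2-TZVP//B3LYP-D3(BJ)/def2-SVP in the gas phase.

What happens once the vibrations enter the count? Zero-point energy is the next term, and with it the climb stands at an 18.9 kcal/mol barrier in electronic energy with zero-point energy above the separated molecules at ωB97M-V/def2-TZVP//B3LYP-D3(BJ)/def2-SVP in the gas phase. The next kind of energy is enthalpy, which gives an 18.4 kcal/mol barrier in enthalpy above the separated molecules at ωB97M-V/def2-TZVP//B3LYP-D3(BJ)/def2-SVP in the gas phase.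

What does free energy make of the same saddle point? The harmonic treatment brings a 32.5 kcal/mol barrier in free energy (harmonic, 1 atm) above the separated molecules at ωB97M-V/def2-TZVP//B3LYP-D3(BJ)/def2-SVP in the gas phase.

Does the handling of soft vibrations matter? The treatment of low modes after Grimme places the entropy of each vibration between that of a harmonic oscillator and that of a free rotor, the closer to the rotor the softer the vibration, while zero-point energy and enthalpy stay harmonic. With that treatment the saddle point carries a 33.3 kcal/mol barrier in free energy (low modes after Grimme, 1 atm) above the separated molecules at ωB97M-V/def2-TZVP//B3LYP-D3(BJ)/def2-SVP in the gas phase.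

What of the standard state? The molar standard state gives a 30.6 kcal/mol barrier in free energy (harmonic, 1 M) above the separated molecules at ωB97M-V/def2-TZVP//B3LYP-D3(BJ)/def2-SVP in the gas phase. Combined with the low modes after Grimme, it gives a 31.4 kcal/mol barrier in free energy (low modes after Grimme, 1 M) above the separated molecules at ωB97M-V/def2-TZVP//B3LYP-D3(BJ)/def2-SVP in the gas phase.

Every barrier so far starts from the separated molecules. The two partners also form a complex, and that complex offers a second zero. How high is the saddle point when counted from there? In electronic energy the climb comes to a 25.7 kcal/mol barrier in electronic energy above the complex of the two partners at ωB97M-V/def2-TZVP//B3LYP-D3(BJ)/def2-SVP in the gas phase. The same zero in enthalpy carries a 24.7 kcal/mol barrier in enthalpy above the complex of the two partners at ωB97M-V/def2-TZVP//B3LYP-D3(BJ)/def2-SVP in the gas phase. In free energy it carries a 28.3 kcal/mol barrier in free energy (harmonic, 1 M) above the complex of the two partners at ωB97M-V/def2-TZVP//B3LYP-D3(BJ)/def2-SVP in the gas phase.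

How far apart do the two zeros lie? Counted from the complex of the two partners the barrier in electronic energy at B3LYP-D3(BJ)/def2-SVP in the gas phase is 9.9 kcal/mol higher than counted from the separated molecules. The depth of the complex is no sharp number here: in a double-zeta basis close partners borrow each other's basis functions, and that lowers both the complex and the transition state by a few kcal/mol against the separated molecules.

Where does the step lead? The path closes with a -18.9 kcal/mol reaction energy in electronic energy between the minima at the two ends of the path at ωB97M-V/def2-TZVP//B3LYP-D3(BJ)/def2-SVP in the gas phase. The calculation also reports a -12.4 kcal/mol reaction energy in electronic energy between the minima at the two ends of the path at B3LYP-D3(BJ)/def2-SVP in the gas phase.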